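The forecaster's first thought on seeing `CC/[N:6]=[CH:7]/[C:3](C(=O)OC)=[N+:8]=[N-:4]>>CC[n:6]1[cH:7][c:3](C(=O)OC)[n:8][n:4]1` was of a chain of five atoms whose two ends would meet in a ring. That chain would run through N6, C7, C3, N8 and N4.

The step drawn here, read from left to right, is a ring closure of an alpha-diazoimine to a 1,2,3-triazole.

What stands on the chain as drawn? C3 carries the ester group and the diazo unit, with N8 bound to C3 and N4 at the end of the unit. N8 bears a formal positive charge and N4 a formal negative one. C7 carries one hydrogen and links C3 to the imine nitrogen N6, and N6 carries the ethyl group. On the right-hand side the same five atoms form a five-membered ring, with the ethyl group on N6 and the ester group on C3. The new bond is N6-N4, and no bond breaks.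

What should the closure cost, and what should its transition state look like? The forecaster reasoned that the ethyl group on N6 would stand away from C3. The forecaster pictured the lone pair of N6 pointing toward N4. It reasoned that a cheap rotation about C7-C3 would bring N4 within reach of N6. The forecaster argued that the ester group on C3 would stabilise the diazo reactant and should raise the barrier slightly. The forecaster judged that forming the triazole should release a large amount of energy. The transition state should then resemble the reactant, with the ring still open and the forming N6-N4 bond long. The chain should bend only slightly out of its conjugated plane. The forecaster concluded that three things should come of this: a figure for the barrier, a distance for N6-N4 at the transition state, and an early position on the path.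

How high is the barrier, then? The convention comes first: unless something else is named, an energy here is a free energy (harmonic, 1 atm) at ωB97M-V/def2-TZVP on geometries from B3LYP-D3(BJ)/def2-SVP in the gas phase, and a barrier is counted from the reactant at its lowest located minimum. With the saddle point and the minima on both sides kept as optimised at B3LYP-D3(BJ)/def2-SVP, the barrier in free energy (harmonic, 1 atm) above the reactant at its lowest located minimum in the gas phase comes to 7.6 kcal/mol at B3LYP-D3(BJ)/def2-SVP, 7.1 kcal/mol at B3LYP-D3(BJ)/6-31G(d), 8.6 kcal/mol at PBE0-D3(BJ)/def2-TZVP, 9.8 kcal/mol at ωB97X-D/6-311+G(d,p) and 9.9 kcal/mol at ωB97M-V/def2-TZVP. The blind forecast of 13.0 kcal/mol for the barrier in free energy (harmonic, 1 atm) above the reactant at its lowest located minimum at ωB97M-V/def2-TZVP//B3LYP-D3(BJ)/def2-SVP in the gas phase lies 3.1 kcal/mol over the calculated value.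

Does a continuum around the molecule move that climb? Going from the gas phase to the SMD (solvation model based on density) continuum model of acetonitrile at B3LYP-D3(BJ)/def2-SVP, in electronic energy, moves the barrier, counted from the reactant at its lowest located minimum, by 0.8 kcal/mol, which counts as about the same. For the other solvent, going from the gas phase to the SMD (solvation model based on density) continuum model of toluene at B3LYP-D3(BJ)/def2-SVP, in electronic energy, moves the barrier, counted from the reactant at its lowest located minimum, by 0.7 kcal/mol, which counts as about the same.

How many stages lie on the way from the open chain to the ring? The path runs in one stage. For the step as a whole the calculation arrives at a reaction energy in free energy (harmonic, 1 atm) between the separate, relaxed molecules of the two sides at ωB97M-V/def2-TZVP//B3LYP-D3(BJ)/def2-SVP in the gas phase that comes to -19.1 kcal/mol.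

How close are N6 and N4 at the saddle point? The optimised structure has N6-N4 at 2.27 Å at the transition state. The forecast of 2.05 Å for N6-N4 is 0.22 Å shorter than the calculated value. The path ends with N6-N4 at 1.35 Å at the product end of the path.

Now the electrons, which need a measure. By bond order is meant the Wiberg bond order in the IAO basis, by charge the IAO charge, at B3LYP-D3(BJ)/def2-SVP. How far have the bonds of the chain come at the saddle point? The forming link carries an N6-N4 bond order of 0.31 at the transition state. N6-N4 stands at 22% of its change in bond order. Three bonds along the chain carry a C7-C3 bond order of 1.14, an N6-C7 bond order of 1.78 and an N8-N4 bond order of 2.25.

Where on the path does that place the saddle point? The blind forecast that the transition state would be early holds: this is an early transition state.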